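`C[C:2]1(C)[S:1][CH:3]=[CH:4][CH:6]=[C:9]1c1ccccc1F`

Before trusting any number, I read the drawing from the sulfur outward. S1 is bonded to C2, a saturated ring carbon that carries two methyl groups, and to C3, which bears one hydrogen. Next to C2 sits C9, which carries a fluorophenyl group with its fluorine ortho to the ring bond. C9 is double-bonded to C6, C3 is double-bonded to C4, and a single bond joins C4 and C6. The ring has six atoms.

The step as drawn is `C[C:2]1(C)[S:1][CH:3]=[CH:4][CH:6]=[C:9]1c1ccccc1F>>C[C:2](C)=[C:9](c1ccccc1F)/[CH:6]=[CH:4]\[CH:3]=[S:1]`. As drawn, from left to right, this step is a six-electron ring opening of a 2H-thiopyran, in which the bond from sulfur to the saturated ring carbon breaks, to an open-chain thiocarbonyl compound with a cis middle double bond.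

Reading the two sides against each other, S1-C2 breaks. S1-C3 rises to a double bond, C2-C9 rises to a double bond and C4-C6 rises to a double bond. C9-C6 drops to a single bond and C4-C3 drops to a single bond.

The forecaster reasoned that the open chain should lie above the ring, since its new carbon-sulfur double bond would be a poor one. The forecaster concluded that the transition state should be late, past the midpoint of the path. The forecaster thought that breaking S1-C2 should cost more than breaking the matching bond in the oxygen analogue. It guessed a figure for the barrier from that cost. The forecaster pictured a single smooth movement with no intermediate.

Now the numbers, where here the level is B3LYP-D3(BJ)/def2-SVP in the gas phase, energies are told in electronic energy and a barrier is measured from the minimum at the reactant end of the path, save where something else is named. Charges are IAO charges and bond orders are Wiberg bond orders in the IAO basis.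

S1-C2 is the bond to look at along the path. The point at 50% of the stretch of the path in which the bonds change has an electronic energy at B3LYP-D3(BJ)/def2-SVP in the gas phase of 21.7 kcal/mol above the minimum at the reactant end of the path, with 2.52 Å for S1-C2 (bond order 0.43). Where does the transition state lie? The transition state lies at 65% of the stretch of the path in which the bonds change. Back to S1-C2: the point at 76% of the stretch of the path in which the bonds change has an electronic energy at B3LYP-D3(BJ)/def2-SVP in the gas phase of 22.2 kcal/mol above the minimum at the reactant end of the path, with 2.80 Å for S1-C2 (bond order 0.17). At 76% of that stretch the path is not yet at its end: the energy there lies 3.0 kcal/mol above the minimum at the product end of the path. The calculation gives a reaction energy of 19.2 kcal/mol at B3LYP-D3(BJ)/def2-SVP in the gas phase, in electronic energy, between the minima at the two ends of the path.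

How did the bonds move along the path? The blind forecast that the path would run in one stage holds: along the path the bonds change in one stage. And the position of the transition state? The blind forecast that the transition state would be late holds: judged by how far the bond change has come at the transition state, 76% (under 40% early, over 60% late), the transition state is late; the per cent of the stretch says where it lies on the way, which is another measure.

How high is the climb? One answer is a 30.3 kcal/mol barrier at ωB97M-V/def2-TZVP//B3LYP-D3(BJ)/def2-SVP in the gas phase, in electronic energy, above the minimum at the reactant end of the path. The path's own answer is a 22.6 kcal/mol barrier at B3LYP-D3(BJ)/def2-SVP in the gas phase, in electronic energy, above the minimum at the reactant end of the path. The blind forecast of 28.0 kcal/mol for the barrier in electronic energy above the minimum at the reactant end of the path at B3LYP-D3(BJ)/def2-SVP in the gas phase came out 5.4 kcal/mol too high.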